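`N#C/[CH:6]=[CH:5]\[CH:8]=[CH2:9].C/[CH:1]=[CH:7]/C=O`

The ring to keep in view is the ring of six reacting atoms at the saddle point, C9, C8, C5, C6, C7 and C1, and the reaction as drawn is `N#C/[CH:6]=[CH:5]\[CH:8]=[CH2:9].C/[CH:1]=[CH:7]/C=O>>C[C@@H:1]1[CH2:9][CH:8]=[CH:5][C@H:6](C#N)[C@H:7]1C=O`. As drawn, from left to right, this step is a Diels-Alder reaction. One partner, `N#C/[CH:6]=[CH:5]\[CH:8]=[CH2:9]`, is an open chain of four carbons: double bonds C5-C6 and C9-C8, joined by the single bond C8-C5. C9 is a methylene end, C6 carries the cyano group and one hydrogen, and C5 and C8 carry one hydrogen each. The other partner, `C/[CH:1]=[CH:7]/C=O`, has the double bond C1-C7, with a methyl group on C1 and a formyl group on C7. Now the changes. C9-C1 forms, and C6-C7 forms in the same step. C8-C5 rises to a double bond. C9-C8 drops to a single bond, C5-C6 drops to a single bond, and C1-C7 drops to a single bond. The product, `C[C@@H:1]1[CH2:9][CH:8]=[CH:5][C@H:6](C#N)[C@H:7]1C=O`, has a new ring of six carbons with one double bond; the methyl group now stands on a ring carbon, C1, as do the formyl group on C7 and the cyano group on C6. Shape at the saddle point: endo, with formyl as the reference group, and s-cis, the oxygen of the carbonyl group on C7 being on the same side of its bond to C7 as the double bond C1-C7. The two barriers told here count from the separated molecules; in this class two molecules meet at the saddle point; all at B3LYP-D3(BJ)/def2-SVP, geometries and harmonic frequencies too, as ideal gases at 298.15 K and 1 atm each. Three terms lead from the electronic barrier to the free energy of activation: zero-point energy, thermal enthalpy, and minus the temperature times the entropy, each as a change. This step's barrier: 13.2 kcal/mol in electronic energy, 29.2 kcal/mol in free energy; the correction is +16.0 kcal/mol. +14.9 kcal/mol is the entropy term by itself: where two molecules moved and turned freely, one unit does so at the saddle point, and the rest has become vibration. The class is counted over 3,917 steps: their median correction is +15.0 kcal/mol, and four in five of them fall between +14.2 kcal/mol and +15.8 kcal/mol; the step told here lies over that range. With 15.0 kcal/mol added, the electronic barrier met the barrier in free energy within 0.8 kcal/mol in at least four of five counted steps; the same serves for a further step of the class. For this step the sum is 28.2 kcal/mol, the computed barrier 29.2 kcal/mol: a gap of 1.0 kcal/mol, outside the margin.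

How often such an estimate holds was counted on some computed cases of the class; for further cases it may hold less often.

With the geometries unchanged, a better level, ωB97M-V/def2-TZVP, gives this step an electronic barrier of 20.6 kcal/mol.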